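The two reactants are the imine `[NH:4]=[CH2:3]` and the allene `C=[C:9]=[CH:7][CH2:5]O`. In the imine, C3 is a methylene carbon doubly bonded to N4, and N4 bears a single hydrogen. In the allene, C9 is the central carbon of the cumulated system, joined on one side to a terminal methylene group and on the other to C7. C7 is attached to C5, and C5 carries the hydroxyl group as well as the hydrogen H5. The product `C=[C:9](/[CH:7]=[CH:5]\O)[CH2:3][NH2:4]` shows what has to happen. The bond C3-C9 forms and joins the two molecules. The bond N4-H5 forms, while C5-H5 breaks, so that H5 passes from carbon to nitrogen. The double bond C9-C7 drops to a single bond, and C5-C7 rises to a double bond. The imine bond C3-N4 drops to a single bond. The terminal methylene group on C9 keeps its double bond. The reacting atoms C3, N4, H5, C5, C7 and C9 form a ring of six atoms at the transition state.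

From the structures alone, the forecaster reasoned that all these changes would belong to a single cyclic event with no intermediate. The forecaster thought that the hydroxyl group on C5 should weaken the bond to H5 and ease its departure. It reasoned that attack at the central allene carbon should help as well. The forecaster judged the imine to be a reluctant partner, and it weighed these influences into its guess for the barrier. The forecaster expected the hydrogen to move away from C5 before nitrogen completes its new bond to it. The forecaster pictured a transition state about midway along the path, since the new carbon-carbon bond and the migrating hydrogen should both stand near their midpoints there.

Two conventions are needed to follow the path. For the energies, unless something else is named, an energy here is an electronic energy at B3LYP-D3(BJ)/def2-SVP in the gas phase, and a barrier is counted from the complex of the two partners. For the bonds, bond orders are Wiberg bond orders in the IAO basis. The place to look at the reactant end is the gap between the two molecules and the position of H5 on its carbon: at 2% of the stretch of the path in which the bonds change the electronic energy at B3LYP-D3(BJ)/def2-SVP in the gas phase is 10.6 kcal/mol above the complex of the two partners, with C3-C9 at 2.59 Å (bond order 0.05), N4-H5 at 1.98 Å (0.05), C5-H5 at 1.11 Å (0.86). Where along this stretch is the saddle point? In the calculation, the transition state lies at 45% of the stretch of the path in which the bonds change. Its location: the blind forecast that the transition state would be central holds: judged by how far the bond changes have come, the transition state is central. The energy at this summit is a 26.6 kcal/mol barrier in electronic energy above the complex of the two partners at B3LYP-D3(BJ)/def2-SVP in the gas phase. A single-point energy on the same geometry yields a 32.8 kcal/mol barrier in electronic energy above the complex of the two partners at ωB97M-V/def2-TZVP//B3LYP-D3(BJ)/def2-SVP in the gas phase. Regarding the height of the climb, the blind forecast of 29.0 kcal/mol for the barrier in electronic energy above the complex of the two partners at B3LYP-D3(BJ)/def2-SVP in the gas phase lies 2.4 kcal/mol over the calculated value.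

What remains to look at beyond the summit is where H5 now sits and how close C3 and C9 have come: at 74% of the stretch of the path in which the bonds change the electronic energy at B3LYP-D3(BJ)/def2-SVP in the gas phase is 1.6 kcal/mol above the complex of the two partners, with C3-C9 at 2.00 Å (bond order 0.73), N4-H5 at 1.04 Å (0.85), C5-H5 at 1.90 Å (0.06). The transfer of the hydrogen can be followed through its two bonds. For the bond to carbon, C5-H5 reaches half of its change at 46% of the stretch of the path in which the bonds change. For the bond to nitrogen, N4-H5 reaches half of its change at 47% of that stretch. As for the sequence, the blind forecast that C5-H5 would change before N4-H5 along the path stays open: the calculation does not settle it. The forecast that the path would run in one stage holds: the path has a single stage.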